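Bonds to make and break in `C/[N+:2]([CH2-:8])=[CH:7]/C#N.O=C(C(F)(F)F)[CH:3]=[CH2:4]>>C[N:2]1[CH2:8][CH2:4][C@@H:3](C(=O)C(F)(F)F)[C@@H:7]1C#N`: C7-C3 and C8-C4 form, C3-C4 drops to a single bond, and nothing is drawn as breaking.

Start with the three-atom partner, `[CH2-:8]/[N+:2](C)=[CH:7]\C#N`. N2 carries a methyl group and the formal positive charge. C8 is a methylene end with the formal negative charge, singly bonded to N2. C7 is the other end, doubly bonded to N2, and it holds one hydrogen and the cyano group. So the reacting unit runs C8, N2, C7, with a carbon at each end.

The other partner is `[CH2:4]=[CH:3]C(=O)C(F)(F)F`, with a carbon-carbon double bond between C3 and C4. C4 is a bare methylene end. C3 holds one hydrogen and the carbonyl group, and the carbonyl carbon also holds the trifluoromethyl group.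

Now link up the ends. C8 pairs with C4, which joins the two methylene carbons. C7 pairs with C3, which joins the two substituted carbons. What comes out? The product `C[N:2]1[CH2:8][CH2:4][C@@H:3](C(=O)C(F)(F)F)[C@@H:7]1C#N` has a five-membered ring with one nitrogen in it. Walking around that ring gives N2, C8, C4, C3, C7, and back to N2.

Bookkeeping on the drawn product: the formal charges are gone, and N2 is a neutral nitrogen with three single bonds, one of them to its methyl group. C8 and C4 are both ring methylenes. C7 keeps its hydrogen and cyano group, C3 keeps its hydrogen and carbonyl group, and these two carbons are ring neighbours and stereocentres as drawn. The cyano group, the carbon-oxygen double bond and the trifluoromethyl group are drawn unchanged from start to finish.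

How high is the pass that closes this ring?

Energies are electronic, at B3LYP-D3(BJ)/def2-SVP; the barrier is counted from the complex of the two partners; each number in a solvent rests on single points at the gas-phase geometries and is set against the gas phase; 0.5 kcal/mol or less counts as about the same.

For the endo transition state, with the carbonyl group s-cis to the C3-C4 double bond, the calculation finds a barrier of 0.5 kcal/mol in the gas phase.

Acetonitrile lowers the barrier by 0.5 kcal/mol in the conductor-like model and lowers it by 0.5 kcal/mol in SMD: both count as about the same as in the gas phase.

Toluene lowers the barrier by 0.3 kcal/mol in the conductor-like model and lowers it by 0.2 kcal/mol in SMD: both count as about the same as in the gas phase.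

Between the two solvents in the conductor-like model the barrier differs by 0.2 kcal/mol, which counts as about the same.

By charge is meant the IAO charge.

The labelled atoms are C8, N2 and C7 of the three-atom unit plus C3 and C4 of the carbon-carbon double bond, and at them C7-C3 and C8-C4 form while C3-C4 drops to a single bond.

Signs aside, the labelled atoms bear about as much charge at the transition state as at the reactant end of the path.

Of every 100 steps computed alike whose labelled atoms bear about as much charge, signs aside, at the transition state, acetonitrile in the conductor-like model lowers the barrier in 51, leaves it about the same in 33 and raises it in 16: this step is one of the 33 with about the same barrier; in SMD acetonitrile leaves this step's barrier about the same.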